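What happens to the bonds in `C[O:2][C:6]Cl.Fc1c(F)c(F)c([SiH3:7])c(F)c1F>>C[O:2][C@@H:6](Cl)[SiH2:7]c1c(F)c(F)c(F)c(F)c1F`, and what does this step cost in energy?

As drawn, C6 has just two neighbours: O2, which also carries a methyl group, and a chlorine atom. Si7 carries three hydrogens, among them H7, and a six-membered carbon ring with five fluorine atoms on it. Partner A is `C[O:2][C:6]Cl`, which bears O2 and C6, and partner B is `Fc1c(F)c(F)c([SiH3:7])c(F)c1F`, which bears H7 and Si7. As drawn, from left to right, this step is an insertion of a singlet carbene into the Si-H bond of a hydrosilane. In the product, C6 carries Si7 and the former H7 as well as O2 and the chlorine atom, so C6-Si7 forms, C6-H7 forms and Si7-H7 breaks.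

By bond order is meant the Wiberg bond order in the IAO basis, by charge the IAO charge, at B3LYP-D3(BJ)/def2-SVP. Three questions are open. How far has each of these bonds come at the transition state? Do the silicon and the hydrogen reach C6 in step? Which partner gives up electrons?

The saddle point, with a single imaginary frequency of 519i cm-1, has lengths of 2.03 Å for C6-Si7 and 1.75 Å for C6-H7 and 1.60 Å for Si7-H7 at the transition state. These lengths stand against an Si7-H7 distance of 1.48 Å at the reactant end of the path, a C6-Si7 distance of 1.90 Å at the product end of the path and a C6-H7 distance of 1.10 Å. The same saddle point has a C6-Si7 bond order of 0.56 at the transition state, a C6-H7 bond order of 0.34 and an Si7-H7 bond order of 0.55. Beside them, the link from C6 to its oxygen neighbour shows an O2-C6 bond order of 1.31.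

Now the progress of each bond. C6-Si7 stands at 63% of its change in bond order, while C6-H7 stands at 37% of its change in bond order. Si7-H7 stands at 43% of its change in bond order. On average the three forming and breaking bonds stand at 47% of their change in bond order, and the transition state is central.

On the question of sequence, along the path C6-H7 lags behind C6-Si7, and along the path the bonds change in one stage. What moves in the imaginary mode? Of the stretching of the three forming and breaking bonds in the imaginary mode, C6-H7 makes up 83%.

Turning to the electrons, partner B has given up 0.03 e of charge at the transition state, and partner A has taken up 0.03 e of charge at the transition state.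

The energy comes next. Energies are given in electronic energy at ωB97M-V/def2-TZVP//B3LYP-D3(BJ)/def2-SVP in the gas phase and a barrier is counted from the complex of the two partners, unless something else is named. How high is the climb to this saddle point? The calculation gives a 12.5 kcal/mol barrier in electronic energy above the complex of the two partners at ωB97M-V/def2-TZVP//B3LYP-D3(BJ)/def2-SVP in the gas phase.

What does it cost to bend each partner into its shape at the saddle point? The electronic distortion energy of partner A at B3LYP-D3(BJ)/def2-SVP in the gas phase, 5.0 kcal/mol, is smaller than that of partner B, 11.7 kcal/mol. The 5.0 kcal/mol of electronic energy to distort partner A, the 11.7 kcal/mol of electronic energy to distort partner B and the electronic interaction energy of -12.6 kcal/mol between them add up to the barrier of 4.1 kcal/mol in electronic energy above the separated molecules at B3LYP-D3(BJ)/def2-SVP in the gas phase.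

Where does the step end? It ends with a reaction energy that comes to -55.1 kcal/mol in electronic energy between the minima at the two ends of the path at ωB97M-V/def2-TZVP//B3LYP-D3(BJ)/def2-SVP in the gas phase.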